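The forecaster could see the two drawn structures, the bonds that change, the method and the medium; no energy, length or bond order of the calculation was available to it. The reactant is `C=[C:2]=[C:3](N)[CH:5](C)[C:7](C)=O` and the product is `C=[C:2]([C:7](C)=O)/[C:3](N)=[CH:5]\C`. In the reactant C7 is the carbonyl carbon of an acetyl group and is bonded to C5, a carbon that also carries a methyl group and a hydrogen. C5 is bonded to C3, which bears the amino group, and C3 is doubly bonded to C2, the middle carbon of an allene unit. In the product the acetyl group stands on C2. Between the two drawings C7-C5 breaks and C7-C2 forms. C3-C2 drops to a single bond, and C3-C5 rises to a double bond. The four reacting atoms C7, C5, C3 and C2 make up a four-membered ring at the saddle point.

The forecaster pictured the acetyl carbon bridging its old and its new partner, and it expected both partial bonds to be long. The forecaster reasoned that the amino group would push electron density into the allene, and that the carbonyl oxygen would take density up. A transition state with charge separation, stabilised by this push and pull, was what it expected. The forecaster argued that an acyl group should migrate more readily than an alkyl group because its carbonyl carbon could accommodate a bridging arrangement. The barrier was therefore expected to be moderate for a rearrangement of one molecule. The forecaster thought that turning an allene into a conjugated dienone should release energy. The breaking bond was expected to be stretched somewhat less than the forming bond remained extended. As to the position of the transition state, the forecaster guessed central.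

The geometry comes first. At the saddle point the calculation gives C7-C5 at 1.75 Å and C7-C2 at 1.71 Å at the transition state. For the electronic side a convention is needed: the charges are IAO charges and the bond orders are of Wiberg's kind, in the IAO basis, at B3LYP-D3(BJ)/def2-SVP on the data set's geometries. The migrating carbon keeps a C7-C5 bond order of 0.70 at the transition state and has a C7-C2 bond order of 0.69. The carbon frame beneath it shows a C3-C2 bond order of 1.18 and a C3-C5 bond order of 1.07. On how far each changing bond has come: C7-C5 stands at 26% of its change in bond order, and C7-C2 stands at 69% of its change in bond order. For the pair as a whole, the two forming and breaking bonds have made 48% of their change in bond order on average. The charges that the calculation gives are 0.32 e on C7, -0.09 e on C2 and -0.20 e on C5.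

The remaining question is how high this four-membered arrangement lies. On the energies: what follows is electronic energy at B3LYP-D3/TZVP in the gas phase wherever nothing else is named, with each barrier counted from the reactant as the data set optimised it on its own. The saddle point and the energies, at B3LYP-D3/TZVP, come from the RGD1 data set, which assigned the saddle point to this reaction with a trained classifier and reports no path followed from it at a DFT level; ours, on the data set's geometries, are the bond orders and charges, at B3LYP-D3(BJ)/def2-SVP. The data set lists this step in the opposite direction: the side told here as the reactant is the one that it lists as the product, and the barrier told here is counted from the data set's own energies of the saddle point and of that side. The calculation gives a barrier of 44.7 kcal/mol in electronic energy at B3LYP-D3/TZVP in the gas phase (above the reactant as the data set optimised it on its own). Between the two sides it gives a reaction energy in electronic energy at B3LYP-D3/TZVP in the gas phase (between the molecules of the two sides, each as the data set optimised it on its own) that comes to -12.8 kcal/mol. For the way back it gives a reverse barrier in electronic energy at B3LYP-D3/TZVP in the gas phase (above the product as the data set optimised it on its own) that comes to 57.5 kcal/mol.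

The verdicts come item by item. On the breaking bond: the blind forecast of 2.10 Å for C7-C5 at the transition state came out 0.35 Å too long. On the forming bond: the forecast of 2.20 Å for C7-C2 came out 0.49 Å too long. On the position of the saddle point: the blind forecast that the transition state would be central holds: the transition state is central. On the height of the barrier: the blind forecast of 27.0 kcal/mol for the barrier in electronic energy at B3LYP-D3/TZVP in the gas phase (above the reactant as the data set optimised it on its own) came out 17.7 kcal/mol too low.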